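Student: How high is the barrier when formaldehyde takes a hydrogen on its carbon and a nitrogen on its oxygen, and how far have the bonds come at the saddle point?

Let us begin with what the forecaster could see and what it could not. It had the drawn structures, the list of bonds that change, the method and the questions. It had no energy, no length and no bond order. The structures are these. The reactants are `[O:3]=[CH2:9]` and `C[NH:4][C:5](N)(O)[OH:1]`, and the products are `N[C:5](O)=[O:1]` and `C[NH:4][O:3][CH3:9]`. Between the two sides C9-H1 forms and N4-O3 forms, while H1-O1 breaks and N4-C5 breaks. As drawn, C5-O1 rises to a double bond and C9-O3 drops to a single bond. The reacting atoms form a ring of six atoms at the transition state.

Now the reasoning from the structures alone. The forecaster reasoned that the polarity was mismatched at both new contacts. In the forecaster's view an acidic hydrogen would rather go to the carbonyl oxygen, and the nitrogen lone pair would rather attack the carbonyl carbon. It expected H1 to arrive at carbon with hydride-like or radical-like character. It also expected the new nitrogen-oxygen bond to be a weak one. The forecaster concluded that the barrier would be very high. On the geometry, the forecaster thought that H1 would be roughly shared between O1 and C9. The forecaster argued that a weak bond between two atoms bearing lone pairs should still be long at the transition state. The forecaster judged the step to be only modestly uphill, and it reasoned that the transition state should then be central.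

The saddle point and the energies are the RGD1 data set's: electronic energies at B3LYP-D3/TZVP in the gas phase, each side as the set optimised it, each molecule on its own. The set assigned the saddle point to this reaction with a trained classifier and reports no path followed from it at a DFT level. Bond orders (Wiberg, IAO basis) and IAO charges are ours, at B3LYP-D3(BJ)/def2-SVP on the set's geometries.

Take the hydrogen to begin with. The optimised saddle point has a C9-H1 distance of 1.22 Å at the transition state, beside an H1-O1 distance of 1.43 Å. On that new bond to carbon: the forecast of 1.35 Å for C9-H1 came out 0.13 Å too long, which counts as a hit. In bond orders the same hydrogen shows a bond order of 0.60 for C9-H1 and a bond order of 0.28 for H1-O1. So H1 lies further towards C9 than the forecaster's guess of a roughly shared hydrogen had it.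

Next the nitrogen, which sits between C5 and O3. The calculation finds an N4-O3 distance of 1.84 Å and an N4-C5 distance of 1.55 Å. The forecast of 1.95 Å for N4-O3 came out 0.11 Å too long, which counts as a hit. For the two breaking bonds, the bond order of N4-C5 at the transition state, 0.79, is larger than that of H1-O1, 0.28.

How far has each bond come? For the hydrogen pair, C9-H1 has made 63% of its change in bond order at the transition state, and H1-O1 has made 67% of its change in bond order. For the nitrogen pair, N4-O3 has made 58% of its change in bond order, and N4-C5 has made 21% of its change in bond order. Over the whole set, on average the four forming and breaking bonds stand at 52% of their change in bond order. As to the look of the saddle point, the blind forecast that the transition state would be central holds: this is a central transition state.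

That leaves the energies, which answer the opening half of your question. Between the two sides the computed structures give a 14.7 kcal/mol reaction energy. The way back has a reverse barrier above the separate products that comes to 51.5 kcal/mol. In the forward direction the saddle point stands at a barrier above the separate reactants that comes to 66.3 kcal/mol. Against this number, the blind forecast of 80.0 kcal/mol for the barrier came out 13.7 kcal/mol too high. A second calculation, at the more reliable ωB97M-V/def2-TZVP//B3LYP-D3(BJ)/def2-SVP and with each molecule at its lowest located minimum, gives this step a forward barrier of 76.9 kcal/mol and a reaction energy of +10.5 kcal/mol.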